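Which bonds does this step make and break, and what sits at the atoms that take part?

Start with the groups on and next to the reacting atoms in `CO[C:3]([O:9][CH2:8][C:5](CC#N)=[CH2:2])=[S:7]>>CO[C:3](=[O:9])[S:7][CH2:2][C:5](CC#N)=[CH2:8]`. C3 carries a methoxy group, and C5 carries a cyanomethyl group, which is a methylene with the cyano group on its end. As drawn, from left to right, this step is a [3,3] rearrangement of an O-allylic thiono compound to the S-allylic thiolo compound, drawn as one step.

Each side holds one molecule. The reactant is a thiono carbonate: its sulfur, S7, is the doubly bonded atom on C3, and its allylic chain is attached to oxygen O9 through the methylene C8, with C2 as the terminal methylene of the chain's alkene. The product is a thiolo carbonate: its allylic chain is attached to sulfur S7 through the methylene C2, with C8 as the terminal methylene of the alkene.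

The new bond on the product side is S7-C2, which forms between the sulfur and the carbon C2. The bond that is gone is O9-C8, which breaks. At the carbonate carbon, C3-O9 rises to a double bond and S7-C3 drops to a single bond. In the chain, C8-C5 rises to a double bond and C5-C2 drops to a single bond. At the transition state the reacting atoms form a ring of six atoms, with the chair shape.

The level is B3LYP-D3(BJ)/def2-SVP in the gas phase, for geometries and harmonic frequencies too; both reaction energies are differences between the reactant and the product, each at its lowest located minimum, product side less reactant side; the class is one in which one molecule becomes another; 298.15 K, every species an ideal gas at 1 atm. The electronic reaction energy of this step, -15.6 kcal/mol, becomes -16.2 kcal/mol in free energy: the correction amounts to -0.6 kcal/mol. Taking every class together, over 14,077 computed steps in which one molecule becomes another, none larger than 26 non-hydrogen atoms, the middle one of the corrections is 0.0 kcal/mol; four in five stay between -1.7 kcal/mol and +2.8 kcal/mol; without a class to go by, the estimate is the electronic reaction energy itself, give or take 2.8 kcal/mol. In this one class 344 steps are counted: median correction -1.0 kcal/mol, four fifths of them between -1.8 kcal/mol and -0.2 kcal/mol; the step told here stands inside that range. With the class known, take 1.0 kcal/mol off a further step's electronic reaction energy to get the one in free energy, with a margin of 0.8 kcal/mol, that range's farthest reach from its median; the margins told here describe the correction's spread, not the reaction energy's accuracy. Worked on this step, the rule by the count of molecules keeps -15.6 kcal/mol; computed: -16.2 kcal/mol; 0.6 kcal/mol apart, inside the count's margin of 2.8 kcal/mol. By the class's rule the estimate is -15.6 kcal/mol less 1.0 kcal/mol, or -16.6 kcal/mol: a gap of 0.4 kcal/mol to the computed -16.2 kcal/mol, inside that rule's margin of 0.8 kcal/mol; here the class's rule comes nearer.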